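Which bonds have to be made in the step drawn as `n1cc(ccc1Cl)/[CH:2]=[CH:6]/C(c1ccc(Cl)nc1)=O.[CH:8]1[CH:9]=[CH:5]C[CH:7]=1.c1cc(Nc2c(=O)c(c2Nc2ccccc2)=O)ccc1>>n1c(ccc(C(=O)[C@H:6]2[C@H:2](c3cnc(Cl)cc3)[C@H:7]3[CH:8]=[CH:9][C@@H:5]2C3)c1)Cl.N(c1c(Nc2ccccc2)c(c1=O)=O)c1ccccc1`? C2-C7 and C6-C5 have to form. Nothing on the drawing comes apart outright; what else must change lies among the carbon-carbon double bonds. C6-C2 becomes a single bond, and so do C7-C8 and C9-C5, while C8-C9 becomes a double bond. The drawing shows a Diels-Alder reaction of an unsaturated carbonyl compound with a squaramide beside it.

What sits on the reacting atoms? C6 carries the carbonyl group, whose other side holds a chloropyridine ring, and C2 carries a second chloropyridine ring. C7 and C5 are linked through the methylene carbon of the cyclopentadiene, and that carbon bridges the new ring in the product. The diphenylsquaramide stands unchanged on both sides of the arrow; does it do anything near the reacting atoms? A neural network potential named OrbMol v2 produced both geometries and energies. The potential imitates ωB97M-V with def2-TZVPD. Geometries and energies both include a correction from a small network trained on similar steps at the potential's target DFT level.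

Two things must be known about each new bond at the transition state, a length and an order, and Wiberg bond orders stem from GFN2-xTB. Are the two new bonds equally formed there, or does one stand out? The optimised structure has C2-C7 at 2.00 Å and C6-C5 at 2.47 Å at the transition state. What are those distances to be read against? The comparison is C2-C7 measuring 1.57 Å at the path's end, alongside C6-C5 measuring 1.58 Å at the path's end. How much bond do the contacts at the transition state carry? The computation shows a C2-C7 bond order of 0.44 at the saddle and a C6-C5 bond order of 0.20. And the carbon-carbon bonds of the two reactants that change their order? In the alkene unit of the substrate the answer is a C6-C2 bond order of 1.35 in the transition structure; the cyclopentadiene carbons show a C7-C8 bond order of 1.37, a C8-C9 bond order of 1.40 and a C9-C5 bond order of 1.51.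

Only the cost is open now, and where the step comes out. Barriers are counted from the reactant-side minimum, as gas-phase electronic energy; in that minimum the molecules form one complex. How high is the climb? The calculation puts the step at a 16.7 kcal/mol barrier. Where does the step come out? It comes out with a -17.2 kcal/mol reaction energy, between the two end minima, with the products together as one complex. Just one starting conformer and arrangement of the partners was followed. Not drawn is a hydrogen bond at all three points, from a hydrogen on nitrogen of the diphenylsquaramide to a carbonyl oxygen (two bonds from C6). Not drawn is a hydrogen bond at all three points, from another hydrogen on nitrogen of the diphenylsquaramide to a carbonyl oxygen (two bonds from C6). The carbonyl group on the alkene lies under the diene (endo), and the other approach is not told here.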